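The trifluoroacetyl member: `O=C(c1ccc([C:1]#[N+:9][S-:4])cc1)C(F)(F)F.Br[C:3]#[CH:5]>>O=C(c1ccc(-[c:1]2[n:9][s:4][cH:5][c:3]2Br)cc1)C(F)(F)F`. The methoxymethyl member: `COCc1ccc([C:1]#[N+:9][S-:4])cc1.Br[C:3]#[CH:5]>>COCc1ccc(-[c:1]2[n:9][s:4][cH:5][c:3]2Br)cc1`.

The two reactions shown share their class: either one, taken from left to right as drawn, is a 1,3-dipolar cycloaddition of a nitrile sulfide to an alkyne.

The single change between the two structures is one group on the benzene ring: the trifluoroacetyl member carries a trifluoroacetyl group there, a ketone carbonyl whose carbon is bonded to the ring and to a trifluoromethyl group, and the methoxymethyl member carries a methoxymethyl group, a methylene bonded to the ring and to the oxygen of a methoxy group. On the left-hand side of each reaction stand two molecules. One is the aryl nitrile sulfide, in which C1 is triple-bonded to N9, N9 is bonded to S4, and N9 and S4 bear formal charges of plus and minus. The other is bromoacetylene, whose C3 bears the bromine and whose C5 bears the hydrogen. On the right-hand side stands one molecule with a five-membered ring of C1, N9, S4, C5 and C3. Two bonds form in both reactions: C1-C3 and S4-C5. The triple bonds C1-N9 and C3-C5 are gone, and each of these atom pairs is a ring bond on the right-hand side. The formal charges are gone as well. The changed group is on none of these atoms and next to none: on both sides of each reaction it stands on the ring carbon opposite the one bonded to C1.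

Only the medium changes; the reaction energies stay electronic and at B3LYP-D3(BJ)/def2-SVP; which member has the lower, that is the more negative, reaction energy is said only for differences above 1.0 kcal/mol; the structures of reactants and products were optimised once, in the gas phase, and both media use them; a reaction energy is, for both members, the difference between the separate, relaxed molecules of the two sides, left-hand side subtracted from right-hand side.

The trifluoroacetyl member has a reaction energy of -84.0 kcal/mol in the gas phase, the methoxymethyl member one of -82.8 kcal/mol: a difference of 1.2 kcal/mol, and the trifluoroacetyl member lies lower.

The reaction energies in a conductor-like polarizable continuum model of acetonitrile are -81.4 kcal/mol (the trifluoroacetyl member) and -79.6 kcal/mol (the methoxymethyl member); the difference comes to 1.8 kcal/mol, and the lower value belongs to the trifluoroacetyl member.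

The difference, the methoxymethyl member's reaction energy less the trifluoroacetyl member's, is itself a reaction energy: that of a formal exchange, the methoxymethyl member's reaction run forwards and the trifluoroacetyl member's run backwards.

The trifluoroacetyl member's reaction energy shifts by +2.6 kcal/mol between the gas phase and the conductor-like model of acetonitrile; the methoxymethyl member's shifts by +3.2 kcal/mol; that takes the difference from +1.2 kcal/mol to +1.8 kcal/mol: a change of 0.6 kcal/mol.

The count for this class covers 363 pairs built from 281 reactions: this change of medium shifts a reaction energy by 3.5 kcal/mol and the difference within a pair by 0.4 kcal/mol, median sizes; in eight pairs out of ten the difference changes by at most 1.0 kcal/mol; of 186 pairs with a lower member in the gas phase, that member is still the lower in the conductor-like model of acetonitrile in 168, the other one in 6, and the call is too close in 12; that count includes this pair.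

For one more pair from the class, the difference in the gas phase serves as the estimate in the conductor-like model of acetonitrile, to within 1.0 kcal/mol eight times out of ten; in 168 of the 186 ranked pairs the lower member stays the same; single reaction energies are shifted at least twice as much, 3.5 kcal/mol against 0.4 kcal/mol in the median; agreement between the two settings is counted; the accuracy of the continuum model is a separate matter.

This pair's own difference changes by 0.6 kcal/mol between the two settings, within the rule's 1.0 kcal/mol; in the gas phase as in the conductor-like model of acetonitrile, the lower reaction energy belongs to the trifluoroacetyl member.

How often such an estimate holds was counted on some computed cases of the class; for further cases it may hold less often.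

On the same geometries the more reliable ωB97M-V/def2-TZVP gives gas-phase reaction energies of -92.1 kcal/mol for the trifluoroacetyl member and -89.8 kcal/mol for the methoxymethyl member.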